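`CC[S+:6]([CH-:7]C)[CH2:8][CH3:3]`

H3-C7 has to form, while H3-C3 and C8-S6 have to break, in `CC[S+:6]([CH-:7]C)[CH2:8][CH3:3]>>CC[S:6][CH2:7]C.[CH2:8]=[CH2:3]`. The step drawn here, read from left to right, is an alpha',beta elimination of a free sulfonium ylide over five centres, the ylide carbon taking the beta hydrogen, giving an alkene and a sulfide. The reactant, `C[CH-:7][S+:6](CC)[CH2:8][CH3:3]`, carries two formal charges on neighbouring atoms: plus on the sulfur S6 and minus on the carbon C7. S6 holds three carbon groups: a plain ethyl group, the ethyl group made up of C8 and C3, and C7. C7 bears one hydrogen and a methyl group. C8 is the methylene end of its ethyl group, bonded directly to S6, and C3 is the methyl end, which holds H3. In the products both formal charges are gone. C3-C8 rises to a double bond, giving ethene, `C=C`. C7 now bears two hydrogens and its methyl group, and S6, neutral, holds two ethyl groups in diethyl sulfide, `CCSCC`. Geometries from B3LYP-D3(BJ)/def2-SVP; on them electronic energies in the gas phase, barriers from the reactant at its lowest located minimum. From B3LYP-D3(BJ)/def2-SVP to B3LYP-D3(BJ)/def2-TZVP this step's barrier goes from 10.3 kcal/mol to 14.0 kcal/mol: by +3.7 kcal/mol. In its class 62 steps are computed alike, median move +3.5 kcal/mol; the middle eight tenths reach from +3.1 kcal/mol to +4.0 kcal/mol: this step lies inside that span. What carries over to a next step computed alike is the barrier at B3LYP-D3(BJ)/def2-SVP plus the class's median, with an allowance of 0.5 kcal/mol, as an estimate of the barrier at B3LYP-D3(BJ)/def2-TZVP: eight of ten or more of the counted steps lay inside. Before anything is added, this step's two barriers stand 3.7 kcal/mol apart; after the median is added the sum, 13.8 kcal/mol, stands 0.2 kcal/mol away, within the allowance. This step belongs to the 62 steps counted.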